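`C[Si](C)(C)/[CH:1]=[CH:8]/[CH2:2][B:4](Cl)Cl>>C[Si](C)(C)[C@H:1]([CH:8]=[CH2:2])[B:4](Cl)Cl`

`Fc1c(F)c(F)c(/[CH:1]=[CH:8]/[CH2:2][B:4](Cl)Cl)c(F)c1F>>Fc1c(F)c(F)c([C@H:1]([CH:8]=[CH2:2])[B:4](Cl)Cl)c(F)c1F`

The two reactions drawn here belong to one class: read from left to right, each is a 1,3-borotropic shift of an allylboron compound.

A single group separates the two structures: the trimethylsilyl member has a silicon atom bearing three methyl groups where the pentafluorophenyl member has a benzene ring with a fluorine on each of its five free positions. Each group is attached directly to C1, through silicon in the trimethylsilyl member and through a ring carbon in the pentafluorophenyl member. The remaining atoms are drawn alike in both molecules: C1 is doubly bonded to C8 in a trans alkene, C8 is joined to the methylene carbon C2, and C2 carries B4, a boron atom with two chlorines.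

In both reactions the B4-C1 bond forms and the B4-C2 bond breaks. C2-C8 rises to a double bond and C8-C1 drops to a single bond. The boron atom keeps its two chlorines and changes ends on the three-carbon chain. The changed group therefore stands on an atom that gains a bond: C1 is the carbon that receives the boron.

Each product is itself an allylboron compound. Its C1 is a stereocentre as drawn, carrying hydrogen, the changed group, B4 and C8, while C8 and C2 now form a vinyl group with a terminal methylene at C2.

The numbers compared are barriers at B3LYP-D3(BJ)/def2-SVP in the gas phase; no structure is optimised anew for the other kind of energy: geometries and harmonic frequencies are those of B3LYP-D3(BJ)/def2-SVP; either member's barrier starts from the reactant at its lowest located minimum; gaps of 1.0 kcal/mol or less are left uncalled; for the free energies every molecule counts as an ideal gas at 1 atm and 298.15 K.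

For the trimethylsilyl member the barrier in electronic energy is 21.2 kcal/mol, for the pentafluorophenyl member it is 26.7 kcal/mol; between the two lies a gap of 5.5 kcal/mol, the trimethylsilyl member being the lower.

The trimethylsilyl member comes to a barrier of 23.8 kcal/mol in free energy, the pentafluorophenyl member to one of 28.2 kcal/mol; the trimethylsilyl member's is the lower by 4.4 kcal/mol.

Between electronic energy and free energy the two barriers move by +2.6 kcal/mol (the trimethylsilyl member) and +1.5 kcal/mol (the pentafluorophenyl member): the gap (the pentafluorophenyl member's barrier less the trimethylsilyl member's) goes from +5.5 kcal/mol to +4.4 kcal/mol and so moves by 1.1 kcal/mol.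

Across 90 counted pairs of 91 reactions in this class, the same change of the kind of energy moves a barrier by 2.5 kcal/mol in the median and a pair's gap by 0.6 kcal/mol, sizes without sign; eight of ten gaps move by 1.0 kcal/mol or less; the order that is called in electronic energy, in 56 pairs, stands in free energy in 52, is turned round in none and is too close to call in 4; this pair is one of those counted.

Should a further pair of this class come up, the gap in free energy is usually found within 1.0 kcal/mol of the gap in electronic energy; a single barrier is another matter: its median move, 2.5 kcal/mol, is at least twice the gap's, 0.6 kcal/mol; how true the harmonic treatment is lies outside these numbers.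

With 1.1 kcal/mol, the move of this pair's gap lies beyond the allowance of 1.0 kcal/mol; the trimethylsilyl member has the lower barrier in electronic energy and in free energy alike: the order holds.

How often such an estimate holds was counted on some computed cases of the class; for further cases it may hold less often.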